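Question: what is the barrier of the step below, and which numbers can stand under that name?

On the diazo side, `C[CH:4]=[N+:2]=[N-:3]`, a methyl group and a hydrogen sit on C4, which is joined to N2, and N3 ends the chain. On the imine side, `N#CC[N:6]=[CH2:1]`, C1 is a methylene end, and N6 carries a methylene group that bears the cyano group. The step as drawn is `C[CH:4]=[N+:2]=[N-:3].N#CC[N:6]=[CH2:1]>>C[C@@H:4]1[N:2]=[N:3][N:6](CC#N)[CH2:1]1`. As drawn, from left to right, this step is a 1,3-dipolar cycloaddition of a diazo compound to an imine. C4-C1 and N3-N6 are the two new bonds. C4-N2 drops to a single bond, and so does C1-N6. The product holds a ring of five atoms: C4, N2, N3, N6 and C1.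

How high is the saddle point of this step? Does its height stay the same from one kind of energy to the next? And what happens when the same geometries go to other levels?

The level is ωB97M-V/def2-TZVP//B3LYP-D3(BJ)/def2-SVP in the gas phase, the energies are given in electronic energy and a barrier is counted from the separated molecules, unless something else is named. The step faces a 10.3 kcal/mol barrier at ωB97M-V/def2-TZVP//B3LYP-D3(BJ)/def2-SVP in the gas phase, in electronic energy, above the separated molecules.

Now the kind of energy. Zero-point energy enters first, and the calculation gives a 12.1 kcal/mol barrier at ωB97M-V/def2-TZVP//B3LYP-D3(BJ)/def2-SVP in the gas phase, in electronic energy with zero-point energy, above the separated molecules. Enthalpy comes next, with an 11.2 kcal/mol barrier at ωB97M-V/def2-TZVP//B3LYP-D3(BJ)/def2-SVP in the gas phase, in enthalpy, above the separated molecules.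

The free energy of activation is the difference in Gibbs free energy between the saddle point and the separated reactants in their standard state. For this step, the harmonic treatment yields a 25.0 kcal/mol barrier at ωB97M-V/def2-TZVP//B3LYP-D3(BJ)/def2-SVP in the gas phase, in free energy (harmonic, 1 atm), above the separated molecules. The low modes after Grimme give a 25.3 kcal/mol barrier at ωB97M-V/def2-TZVP//B3LYP-D3(BJ)/def2-SVP in the gas phase, in free energy (low modes after Grimme, 1 atm), above the separated molecules. The standard state is the remaining choice. With harmonic modes, the computed value is a 23.1 kcal/mol barrier at ωB97M-V/def2-TZVP//B3LYP-D3(BJ)/def2-SVP in the gas phase, in free energy (harmonic, 1 M), above the separated molecules. With the Grimme treatment, the step has a 23.4 kcal/mol barrier at ωB97M-V/def2-TZVP//B3LYP-D3(BJ)/def2-SVP in the gas phase, in free energy (low modes after Grimme, 1 M), above the separated molecules.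

Now the level of theory, with the kind of energy back at the electronic one. Here, with the saddle point and the minima on both sides kept as optimised at B3LYP-D3(BJ)/def2-SVP, the barrier in electronic energy above the separated molecules in the gas phase comes to 7.4 kcal/mol at B3LYP-D3(BJ)/def2-SVP, 11.5 kcal/mol at M06-2X/def2-TZVP, 6.3 kcal/mol at PBE0-D3(BJ)/def2-SVP, 10.0 kcal/mol at ωB97X-D/6-311+G(d,p) and 10.3 kcal/mol at ωB97M-V/def2-TZVP. Each level can also be set against the one that produced the geometries. First, with B3LYP-D3(BJ)/def2-SVP as the reference, PBE0-D3(BJ)/def2-SVP//B3LYP-D3(BJ)/def2-SVP gives a barrier, counted from the separated molecules, that is 1.1 kcal/mol lower, in electronic energy in the gas phase. Next, with B3LYP-D3(BJ)/def2-SVP as the reference, ωB97X-D/6-311+G(d,p)//B3LYP-D3(BJ)/def2-SVP gives a barrier, counted from the separated molecules, that is 2.6 kcal/mol higher, in electronic energy in the gas phase. Then, with B3LYP-D3(BJ)/def2-SVP as the reference, M06-2X/def2-TZVP//B3LYP-D3(BJ)/def2-SVP gives a barrier, counted from the separated molecules, that is 4.1 kcal/mol higher, in electronic energy in the gas phase.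

Where does the step lead? The path has a -24.2 kcal/mol reaction energy at B3LYP-D3(BJ)/def2-SVP in the gas phase, in electronic energy, between the minima at the two ends of the path. The step shows a -28.3 kcal/mol reaction energy at ωB97M-V/def2-TZVP//B3LYP-D3(BJ)/def2-SVP in the gas phase, in electronic energy, between the minima at the two ends of the path.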